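`CCC(=O)[C@@H:3]([O:6][CH:9]=[CH2:7])[CH:1]=[CH2:8]>>CCC(=O)/[CH:3]=[CH:1]\[CH2:8][CH2:7][CH:9]=[O:6]`

`c1cc([C@@H:3]([O:6][CH:9]=[CH2:7])[CH:1]=[CH2:8])ccn1>>c1cc(/[CH:3]=[CH:1]\[CH2:8][CH2:7][CH:9]=[O:6])ccn1`

Taken from left to right as drawn, the one reaction is a Claisen-type [3,3]-sigmatropic rearrangement of an allyl vinyl or allyl aryl ether, sulfide or amine and so is the other.

The single change between the two structures is the group on C3: a propanoyl group in the propanoyl member, a 4-pyridyl group in the 4-pyridyl member. On the left-hand side of each reaction stands one open-chain ether: O6 links C3 to C9, C9 carries a double bond to the end carbon C7, and C3 also carries C1, which is double-bonded to the end carbon C8. On the right-hand side stands one open chain with an aldehyde at one end, C9 being the aldehyde carbon, and the changed group at the other. Between the two sides, C7-C8 forms, a new carbon-carbon bond, and O6-C3 breaks. C9-O6 rises to a double bond, C3-C1 rises to a double bond, C7-C9 drops to a single bond and C1-C8 drops to a single bond. The changed group sits on C3, one of the atoms whose bonds change, on both sides: on the left C3 is the carbon that holds O6, on the right it is one end of the double bond to C1. In the propanoyl member the carbonyl carbon of the group is the atom bonded to C3; in the 4-pyridyl member a ring carbon is.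

Lower means more negative or less positive, and a lower member is named only where the two differ by more than 1.0 kcal/mol; the four numbers rest on the structures optimised at B3LYP-D3(BJ)/def2-SVP, on which the harmonic frequencies are computed at the same level; the reaction energies compared come from the single level B3LYP-D3(BJ)/def2-SVP, for the gas phase; right-hand side less left-hand side, taken between the reactant and the product, each at its lowest located minimum: that is either member's reaction energy; a molecule's zero-point-corrected energy takes in, beside the electronic energy, the energy that its harmonic vibrations keep at absolute zero.

The reaction energies in electronic energy are -21.1 kcal/mol (the propanoyl member) and -18.9 kcal/mol (the 4-pyridyl member), so that the propanoyl member lies 2.2 kcal/mol lower.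

In the zero-point-corrected energy the propanoyl member shows a reaction energy of -20.8 kcal/mol, the 4-pyridyl member one of -18.8 kcal/mol; the two differ by 2.0 kcal/mol, with the propanoyl member the lower.

The difference, the 4-pyridyl member's reaction energy less the propanoyl member's, is what a formal exchange would cost or give: the 4-pyridyl member's reaction forwards together with the propanoyl member's backwards.

The step from electronic energy to the zero-point-corrected energy changes the reaction energy of the propanoyl member by +0.3 kcal/mol and that of the 4-pyridyl member by +0.1 kcal/mol; the difference was +2.2 kcal/mol and becomes +2.0 kcal/mol: a change of 0.2 kcal/mol.

Within the class (1,477 counted pairs from 1,515 reactions), a reaction energy shifts by 0.4 kcal/mol in the median, a difference by 0.2 kcal/mol (sizes only); eight in ten differences change by 0.4 kcal/mol at most; 1,083 pairs can be ranked in electronic energy, and in the zero-point-corrected energy the ranking is unchanged in 1,047, reversed in none and lost, as too close, in 36; that count includes this pair.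

On a further pair from this class, take the difference as it stands in electronic energy and use that value in the zero-point-corrected energy: eight pairs out of ten stay within 0.4 kcal/mol; of the 1,083 ranked pairs the ranking survives in 1,047; the 0.2 kcal/mol of a difference compares with 0.4 kcal/mol for a reaction energy on its own: at least double; the accuracy of the harmonic treatment is not what these counts test.

Held against that rule, this pair's difference changes by 0.2 kcal/mol, within the rule's 0.4 kcal/mol; in electronic energy as in the zero-point-corrected energy, the lower reaction energy belongs to the propanoyl member.

How often such an estimate holds was counted on some computed cases of the class; for further cases it may hold less often.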